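Read the two partners as drawn. The carbene `[F:2][C:4][F:1]` is one carbon, C4, carrying the two fluorines F1 and F2 and nothing else. The alkyne `CC[C:9]#[C:3]C(=O)OC` has its triple bond between C9 and C3. C9 bears an ethyl group, and C3 bears a methyl ester group. In the product `CC[C:9]1=[C:3](C(=O)OC)[C:4]1([F:2])[F:1]` the carbon C4 is joined to both alkyne carbons, so a three-membered ring has closed. Two new bonds are needed for this, C4-C9 forms and C4-C3 forms. Between the old alkyne carbons, C9-C3 drops to a double bond. Both fluorines stay on C4 throughout.

What would one expect from these structures alone? The forecaster reasoned that the fluorine lone pairs feed the empty orbital on C4, and it reasoned that the carbene is thereby steadied yet still hungry for electrons. It thought the attack would start with that empty orbital drawing on the pi bond, so the richer end of the alkyne should be met first. The forecaster judged the ester to pull density away from C3 and the ethyl group to push some onto C9, and so mistook C9 for the richer end, though conjugation with the ester in fact makes C9 the electron-poor end. On that mistaken premise, the bond C4-C9 was expected to change before C4-C3. The forecaster argued that a steadied carbene and a depleted alkyne should make a poor match, and it expected the barrier to reflect that. It reasoned that two sigma bonds replacing one pi bond should release much energy, so the transition state should be early. The forecaster pictured both bonds closing through one transition state, and the path was expected to run in one stage.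

Now the calculation, followed from the reactant end. Two conventions come first: barriers are counted from the complex of the two partners; unless something else is named they are given in electronic energy, in the gas phase, at B3LYP-D3(BJ)/def2-SVP. Also, by bond order is meant the Wiberg bond order in the IAO basis, by charge the IAO charge.

The thing to look at near the start of the path is where C4 stands relative to the two alkyne carbons. 2% into the stretch of the path in which the bonds change, the electronic energy at B3LYP-D3(BJ)/def2-SVP in the gas phase stands at 2.9 kcal/mol above the complex of the two partners; C4-C9 is 2.53 Å long (bond order 0.07), C4-C3 is 2.78 Å long (0.07).

Next comes the top of the climb. The calculation gives a barrier in electronic energy above the complex of the two partners at B3LYP-D3(BJ)/def2-SVP in the gas phase that comes to 7.9 kcal/mol. With the second method on the same geometries the result is a barrier in electronic energy above the complex of the two partners at ωB97M-V/def2-TZVP//B3LYP-D3(BJ)/def2-SVP in the gas phase that comes to 12.8 kcal/mol. On the height, the blind forecast of 14.0 kcal/mol for the barrier in electronic energy above the complex of the two partners at B3LYP-D3(BJ)/def2-SVP in the gas phase was 6.1 kcal/mol too high.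

Where on the path does that top lie? Here the transition state comes at 32% of the stretch of the path in which the bonds change. The blind forecast that the transition state would be early holds: judged by how far the bond changes have come, the transition state is early.

Do the two new bonds go one after the other? For each of them the calculation marks a midpoint: C4-C9 is half changed at 38% of the stretch of the path in which the bonds change, and C4-C3 is half changed at 53% of that stretch. As to the sequence, the blind forecast that C4-C9 would change before C4-C3 along the path has the numbers leaning in its favour: they put C4-C9 ahead, though not by enough on every measure for a firm call.

How many stages does the path have? Regarding its shape, the forecast that the path would run in one stage holds: along the path the bonds change in one stage.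

What remains is the product end, where the ring carbons and the two new bonds are the things to inspect. 98% into the stretch of the path in which the bonds change, the electronic energy at B3LYP-D3(BJ)/def2-SVP in the gas phase stands at 28.2 kcal/mol below the complex of the two partners; C4-C9 is 1.42 Å long (bond order 1.04), C4-C3 is 1.64 Å long (0.83).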